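`[BH3-:3][NH3+:6].C/[N:5]=[CH:7]/CC(F)F`

I start with what is drawn. On one side sits the amine borane: B3 carries H3 and two further hydrogens, N6 carries H6 and two further hydrogens, and B3 and N6 are bonded to each other. On the other side sits the imine: N5 carries a methyl group, and C7 carries one hydrogen and a methylene group that leads on to a difluoromethyl group.

I write the step out: `[BH3-:3][NH3+:6].C/[N:5]=[CH:7]/CC(F)F>>[BH2:3][NH2:6].C[NH:5][CH2:7]CC(F)F`.

As drawn, from left to right, this step is a transfer of two hydrogens from an amine borane to an imine.

Now I read the bonds. B3-H3 breaks. H6-N6 breaks. H3-C7 forms. H6-N5 forms. C7-N5 drops to a single bond.

Before any number, I ask how high the climb should be. The forecaster reasoned that the hydrogen on boron would travel as a hydride and the one on nitrogen as a proton. The forecaster pictured both transfers in one cyclic transition state. The forecaster thought that the polarity of the two reagents would match well. The forecaster reasoned that the difluoromethyl group would pull electron density from C7 and help the hydride arrive. The forecaster expected a barrier slightly lowered by that pull.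

How far down should the products lie? The forecaster argued that the dative bond on the boron side would be weak. The forecaster reasoned that the boron fragment left behind would be stabilized by its pi bond. The forecaster expected the imine to gain two sigma bonds at the cost of a pi bond. The forecaster concluded that the step would be exothermic.

Now I need numbers, and a convention for them. Unless something else is named, an energy here is an electronic energy at ωB97M-V/def2-TZVP on geometries from B3LYP-D3(BJ)/def2-SVP in the gas phase, and a barrier is counted from the separated molecules. The calculation gives a barrier of 12.2 kcal/mol in electronic energy above the separated molecules at ωB97M-V/def2-TZVP//B3LYP-D3(BJ)/def2-SVP in the gas phase. The blind forecast of 22.0 kcal/mol for the barrier in electronic energy above the separated molecules at ωB97M-V/def2-TZVP//B3LYP-D3(BJ)/def2-SVP in the gas phase was 9.8 kcal/mol too high.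

I now move the start of the count to the complex of the two partners. The same saddle point then carries a barrier of 22.6 kcal/mol in electronic energy above the complex of the two partners at ωB97M-V/def2-TZVP//B3LYP-D3(BJ)/def2-SVP in the gas phase. I check the distance between the two zeros at the level of the geometries. Counted from the complex of the two partners the barrier in electronic energy at B3LYP-D3(BJ)/def2-SVP in the gas phase is 14.2 kcal/mol higher than counted from the separated molecules. Keep basis-set superposition in mind: with a double-zeta basis, partners that sit close use each other's basis functions, so the complex and the saddle point both come out a few kcal/mol too low relative to the separated molecules.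

Next I hold the structures still and change the method. Keeping the structures of the saddle point and of the minima on both sides as B3LYP-D3(BJ)/def2-SVP gave them, the barrier in electronic energy above the separated molecules in the gas phase is 3.4 kcal/mol at B3LYP-D3(BJ)/def2-SVP, 9.4 kcal/mol at B3LYP-D3(BJ)/def2-TZVP, 8.5 kcal/mol at M06-2X/6-311+G(d,p), 5.6 kcal/mol at ωB97X-D/def2-SVP and 12.2 kcal/mol at ωB97M-V/def2-TZVP. I take the shifts one at a time. Set against B3LYP-D3(BJ)/def2-SVP, B3LYP-D3(BJ)/def2-TZVP//B3LYP-D3(BJ)/def2-SVP raises the barrier, counted from the separated molecules, by 6.0 kcal/mol, both in electronic energy in the gas phase. Next, set against B3LYP-D3(BJ)/def2-SVP, M06-2X/6-311+G(d,p)//B3LYP-D3(BJ)/def2-SVP raises the barrier, counted from the separated molecules, by 5.1 kcal/mol, both in electronic energy in the gas phase. Then, set against B3LYP-D3(BJ)/def2-SVP, ωB97X-D/def2-SVP//B3LYP-D3(BJ)/def2-SVP raises the barrier, counted from the separated molecules, by 2.2 kcal/mol, both in electronic energy in the gas phase.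

Last comes the medium, with two continuum models for each of two solvents. Going from the gas phase to a conductor-like polarizable continuum model of acetonitrile at B3LYP-D3(BJ)/def2-SVP, in electronic energy, raises the barrier, counted from the separated molecules, by 10.9 kcal/mol, and going from the gas phase to the SMD (solvation model based on density) continuum model of acetonitrile at B3LYP-D3(BJ)/def2-SVP, in electronic energy, raises the barrier, counted from the separated molecules, by 11.5 kcal/mol. Going from the gas phase to a conductor-like polarizable continuum model of toluene at B3LYP-D3(BJ)/def2-SVP, in electronic energy, raises the barrier, counted from the separated molecules, by 6.1 kcal/mol, and going from the gas phase to the SMD (solvation model based on density) continuum model of toluene at B3LYP-D3(BJ)/def2-SVP, in electronic energy, raises the barrier, counted from the separated molecules, by 5.7 kcal/mol.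

Where does the step lead? I go to the two ends of the path. The path has a -22.1 kcal/mol reaction energy in electronic energy between the minima at the two ends of the path at ωB97M-V/def2-TZVP//B3LYP-D3(BJ)/def2-SVP in the gas phase. It also has a -20.7 kcal/mol reaction energy in electronic energy between the minima at the two ends of the path at B3LYP-D3(BJ)/def2-SVP in the gas phase. The separated molecules show a -29.0 kcal/mol reaction energy in electronic energy between the separate, relaxed molecules of the two sides at ωB97M-V/def2-TZVP//B3LYP-D3(BJ)/def2-SVP in the gas phase. The blind forecast of -14.0 kcal/mol for the reaction energy in electronic energy between the separate, relaxed molecules of the two sides at ωB97M-V/def2-TZVP//B3LYP-D3(BJ)/def2-SVP in the gas phase was 15.0 kcal/mol too high.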